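Notes to self on the chlorocyclopentadiene plus chloroacrylonitrile fork. Start from the drawings. The diene is `Cl[C:3]1=[CH:1]C[CH:6]=[CH:8]1`: a five-membered ring with a chlorine on C3, an inner carbon of the diene unit, and C1 and C6 as its two ends. C1 is the end next to the chlorinated C3; C6 is next to C8, which carries only hydrogen. The alkene is `N#C/[CH:4]=[CH:2]/Cl`: the cyano group is on C4, a chlorine is on C2, and the two are trans.

The fork has two switches. In the meta paths the new bonds are C1-C4 and C6-C2. In the para paths the new bonds are C1-C2 and C6-C4. Each pairing comes in an endo and an exo version, which gives four paths, and in each of them the reacting atoms form a ring of six atoms at the transition state. The ring bonds C1-C3 and C8-C6 drop to single bonds, C3-C8 rises to a double bond, and the alkene bond between C2 and C4 drops to a single bond. The endo meta product is `N#C[C@@H]1[C@@H](Cl)[C@@H]2C=C(Cl)[C@H]1C2` and the endo para product is `N#C[C@@H]1[C@@H](Cl)[C@H]2C[C@@H]1C=C2Cl`.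

What would one expect from the structures alone? The forecaster reasoned that the cyano group would make C2 the electrophilic end of the alkene. It reasoned that the chlorine on C3 would make C1 the nucleophilic end of the diene. Pairing those two ends should put both para barriers below both meta barriers. The forecaster thought the endo version would have a small edge within each pair, and it expected the choice of pairing to outweigh that edge.

Now the saddle points, path by path. For the endo meta path, C1-C4 at the transition state of the endo meta path, 2.33 Å, is longer than C6-C2, 2.15 Å. For the endo para path, C1-C2 at the transition state of the endo para path, 2.08 Å, is shorter than C6-C4, 2.41 Å. Next, exo para: C1-C2 at the transition state of the exo para path, 2.13 Å, is shorter than C6-C4, 2.36 Å. In the exo meta geometry, C1-C4 at the transition state of the exo meta path, 2.30 Å, is longer than C6-C2, 2.17 Å. Convention for how far a bond has come: bond orders are Wiberg bond orders in the IAO basis, at B3LYP-D3(BJ)/def2-SVP. In the endo para case C1-C2 has made 46% of its change in bond order at the transition state of the endo para path, while C6-C4 has made 30% of its change in bond order. On position along the path, the transition state is early in all four paths.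

Energy convention for the rest of these notes: barriers are counted from the separated molecules; unless something else is named they are given in electronic energy, in the gas phase, at ωB97M-V/def2-TZVP//B3LYP-D3(BJ)/def2-SVP. On the ranking: the blind forecast that the barriers would rise in the order the endo para path, the exo para path, the endo meta path and the exo meta path does not hold: in rising order of the barrier in electronic energy above the separated molecules at ωB97M-V/def2-TZVP//B3LYP-D3(BJ)/def2-SVP in the gas phase: the endo para path, 15.2 kcal/mol, and the exo meta path, 15.8 kcal/mol, and the exo para path, 15.9 kcal/mol, about the same; the endo meta path, 17.0 kcal/mol. The pair to look at closely is endo para against exo meta: the barrier in electronic energy above the separated molecules at ωB97M-V/def2-TZVP//B3LYP-D3(BJ)/def2-SVP in the gas phase of the exo meta path and that of the endo para path lie 0.6 kcal/mol apart, which counts as about the same. The gap to endo meta is separate: the barrier in electronic energy above the separated molecules at ωB97M-V/def2-TZVP//B3LYP-D3(BJ)/def2-SVP in the gas phase of the endo meta path lies 1.8 kcal/mol above that of the endo para path. Reaction energies for completeness, in rising order of the reaction energy in electronic energy between the separate, relaxed molecules of the two sides at ωB97M-V/def2-TZVP//B3LYP-D3(BJ)/def2-SVP in the gas phase: the endo para path, -33.1 kcal/mol, and the exo meta path, -32.7 kcal/mol, and the endo meta path, -32.6 kcal/mol, and the exo para path, -32.3 kcal/mol, about the same. For the verdict, the endo para path and the exo meta path lie too close to name a winner.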